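Two ketenes meet here, each with one substituent on its end carbon. One partner, `CC[CH:7]=[C:1]=O`, has an ethyl group and a hydrogen on C7, and C7 is double-bonded to C1, the central carbon of the ketene, which also carries a doubly bonded oxygen. The other partner, `[O:3]=[C:6]=CBr`, has a bromine and a hydrogen on its end carbon. Next to that carbon stands C6, the central carbon of this ketene, doubly bonded to O3. So the ethyl group sits directly on a reacting atom, and the bromine sits on the carbon next to C6.

The whole reaction, with labels on the reacting atoms, runs `CC[CH:7]=[C:1]=O.BrC=[C:6]=[O:3]>>CC[C@@H:7]1[C:1](=O)[O:3]/[C:6]1=C\Br`.

Nothing leaves: the product holds every atom of both partners. It is a four-membered ring of three carbons and one oxygen. Going round the ring, C7 is bonded to C1, C1 to O3, O3 to C6, and C6 back to C7. C1 keeps its own oxygen as a carbonyl group, and O3 now bridges C1 and C6, so the ring is a lactone. The ethyl ketene supplies C7 and the lactone carbonyl, and the bromo ketene supplies the ring oxygen and C6 with its bromine-bearing carbon. The carbon-carbon double bond to that bromine-bearing carbon stands on both sides of the arrow and ends up outside the ring. C7 carries ethyl, hydrogen, C1 and C6 in the product, and the drawing gives it a defined stereocentre. How high is the barrier to this pairing?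

No structure was relaxed in a solvent: each number there rests on single points at the gas-phase geometries and is set against the gas phase; energies are electronic, at B3LYP-D3(BJ)/def2-SVP, the barrier counted from the complex of the two partners; 0.5 kcal/mol or less counts as about the same.

For the joining of these two ketenes the calculation gives a barrier of 15.5 kcal/mol in the gas phase.

In acetonitrile the conductor-like model lowers the barrier by 9.6 kcal/mol and SMD lowers it by 9.7 kcal/mol.

In toluene the conductor-like model lowers the barrier by 5.0 kcal/mol and SMD lowers it by 4.4 kcal/mol.

Of the two solvents in the conductor-like model, acetonitrile gives the lower barrier, by 4.6 kcal/mol.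

By charge is meant the IAO charge.

The labelled atoms are C7, the ethyl-bearing end carbon of one ketene, C1, its central carbon, C6, the central carbon of the bromo ketene, and O3, the oxygen on C6; the new bonds C7-C6 and C1-O3 form, C7-C1 drops to a single bond, and C6-O3 drops to a single bond.

At the transition state the labelled atoms bear about as much charge, signs aside, as at the reactant end of the path.

In every 100 steps computed alike whose labelled atoms bear about as much charge, signs aside, at the transition state, acetonitrile in the conductor-like model lowers the barrier in 51, raises it in 16 and leaves it about the same in 33: this step belongs to the 51 with the lower barrier; in SMD acetonitrile lowers this step's barrier.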